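How high is the barrier of the step below, and what is its reaction energy, at each of three levels of theory?

The step as drawn is `C[c:10]1[n:9][n:6][cH:4][n:1][n:7]1.C[C:3]#[CH:8]>>C[C@@:10]12[N:9]=[N:6][C@@H:4]([N:1]=[N:7]1)[CH:8]=[C:3]2C`. In the six-membered ring of four nitrogens and two carbons, C10 carries a methyl group and has N9 and N7 as neighbours, while C4 carries a hydrogen and has N6 and N1 as neighbours. On the alkyne, C3 carries a methyl group and C8 a hydrogen. Two new bonds form: C10-C3 joins the two methyl-bearing carbons, and C4-C8 joins the two hydrogen-bearing carbons. In the drawn product, N9-N6 rises to a double bond, N7-N1 rises to a double bond, and C3-C8 stands as a double bond. As drawn, from left to right, this step is a Diels-Alder reaction of an azine with an alkyne.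

The saddle point and the minima on both sides were optimised at B3LYP-D3(BJ)/def2-SVP, and each of the other two levels is a single point on those structures. Three questions are open. What barrier does each level give for this saddle point? What reaction energy does each level give for this step? In which direction, and by how much, does each single-point barrier differ from the barrier at the level of the optimisation?

Unless something else is named, barriers are counted from the separated molecules and given in electronic energy, in the gas phase, at B3LYP-D3(BJ)/def2-SVP. The calculation starts from a 15.3 kcal/mol barrier in electronic energy above the separated molecules at B3LYP-D3(BJ)/def2-SVP in the gas phase. For the step as a whole, the same structures carry a reaction energy that comes to -39.1 kcal/mol in electronic energy between the separate, relaxed molecules of the two sides at B3LYP-D3(BJ)/def2-SVP in the gas phase.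

The first single point brings a 19.6 kcal/mol barrier in electronic energy above the separated molecules at ωB97M-V/def2-TZVP//B3LYP-D3(BJ)/def2-SVP in the gas phase. In electronic energy in the gas phase, the change from B3LYP-D3(BJ)/def2-SVP to ωB97M-V/def2-TZVP//B3LYP-D3(BJ)/def2-SVP raises the barrier, counted from the separated molecules, by 4.3 kcal/mol. For the step as a whole, this single point comes with a reaction energy that comes to -38.6 kcal/mol in electronic energy between the separate, relaxed molecules of the two sides at ωB97M-V/def2-TZVP//B3LYP-D3(BJ)/def2-SVP in the gas phase.

The second single point brings an 18.9 kcal/mol barrier in electronic energy above the separated molecules at ωB97X-D/def2-SVP//B3LYP-D3(BJ)/def2-SVP in the gas phase. In electronic energy in the gas phase, the change from B3LYP-D3(BJ)/def2-SVP to ωB97X-D/def2-SVP//B3LYP-D3(BJ)/def2-SVP raises the barrier, counted from the separated molecules, by 3.6 kcal/mol. The step as a whole here has a reaction energy that comes to -41.2 kcal/mol in electronic energy between the separate, relaxed molecules of the two sides at ωB97X-D/def2-SVP//B3LYP-D3(BJ)/def2-SVP in the gas phase.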